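How does a barrier read in each kind of energy, from the electronic energy to the free energy, and what do two unrelated reactions show when they are laid side by side?

Let us begin with the drawings, the first reaction and then the second reaction: `[H]/N=[C:6]1\[CH-:2][C@H:3](C#N)[N+:4]1(C)C>>[H]/N=[C:6](\[CH:2]=[CH:3]\C#N)[N:4](C)C` and `[H]/[O+:10]=[C-:1]/[CH:7](C)C#N>>C/[C:7](C#N)=[CH:1]\[OH:10]`. They share no molecule. We take them one at a time and read each structure atom by atom until we know what changes.

Turn to the first reaction, whose starting molecule is `[H]/N=[C:6]1\[CH-:2][C@H:3](C#N)[N+:4]1(C)C`. It is a ring of four atoms. The ring members are C6, C2, C3 and N4, joined in that order and closed from N4 back to C6. Outside the ring, C6 carries a double bond to an imine nitrogen that holds one hydrogen. C2 is a carbon with one hydrogen and a negative formal charge. C3 holds one hydrogen and a cyano group. N4 has four bonds to carbon, two of them to methyl groups, and it is drawn with a positive formal charge. The two charges sit in one molecule, which is neutral overall.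

Which bonds change here? N4-C3 breaks, and the ring opens with it. C2-C3 rises to a double bond. At the saddle point the reacting atoms form a ring of four atoms. The product is `[H]/N=[C:6](\[CH:2]=[CH:3]\C#N)[N:4](C)C`, an open chain. C6 keeps its imine nitrogen and keeps N4, which is now a neutral dimethylamino nitrogen with three bonds. C6 also holds the chain of C2 and C3, and that chain ends in the cyano group. Both formal charges are gone. What is there at the end and was absent at the start is a carbon-carbon double bond next to the cyano group; what is gone is the ring. How high is the climb from this ring to the saddle point, and how does it read in each kind of energy?

All barriers here stand at ωB97M-V/def2-TZVP on geometries from B3LYP-D3(BJ)/def2-SVP in the gas phase; each barrier is counted from the minimum at the reactant end of the path. Zero-point and thermal terms come from the frequencies at B3LYP-D3(BJ)/def2-SVP, at 298.15 K. From electronic energy to free energy, the first reaction's barrier in kcal/mol reads 15.9, 14.8 (zero-point energy added), 14.7 (enthalpy), 14.6 (free energy, harmonic, 1 atm), 14.5 (free energy, low modes after Grimme, 1 M).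

Now the second reaction, which starts from `[H]/[O+:10]=[C-:1]/[CH:7](C)C#N`. This molecule has no ring. O10 holds one hydrogen, is drawn with a positive formal charge, and is joined by a double bond to C1. C1 is drawn with a negative formal charge and has two neighbours, O10 and C7. C7 bears a methyl group, a cyano group and the hydrogen H7.

What changes is a move of H7 from one carbon to its neighbour. C7-H7 breaks and C1-H7 forms. C7-C1 rises to a double bond. C1-O10 drops to a single bond. Three of the four named atoms form a ring at the transition state, and a bond that changes lies outside it. The product is `C/[C:7](C#N)=[CH:1]\[OH:10]`. In it C1 carries the former H7 and a hydroxyl group at O10, C7 keeps its methyl group and its cyano group, and the formal charges have vanished. New at the end is a carbon-carbon double bond with the hydroxyl group on one carbon and the cyano group on the other. How high does this saddle point stand in the five kinds of energy?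

From electronic energy to free energy, the second reaction's barrier in kcal/mol reads 20.3, 17.8 (zero-point energy added), 17.6 (enthalpy), 18.1 (free energy, harmonic, 1 atm), 17.9 (free energy, low modes after Grimme, 1 M).

Set side by side, in the second reaction a hydrogen is among the atoms whose bonds form or break, in the first reaction none is; both start from one molecule and end as one. The drawings show further likenesses. Each starting molecule is drawn with one positive and one negative formal charge, and each product is drawn with none. Each molecule bears a cyano group, and each ends with a new carbon-carbon double bond whose one carbon holds that cyano group. The drawings also show much that is unlike. One starting molecule is a ring that opens, and the other is a chain that stays a chain. One holds three nitrogen atoms and no oxygen, and the other holds an oxygen and a single nitrogen. What does the zero-point energy do to each barrier?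

Zero-point energy shifts the second reaction's barrier by -2.5 kcal/mol and the first reaction's by -1.1 kcal/mol; 1.4 kcal/mol lies between the two steps, and the lower one is the second reaction's. And the step that leads on from the enthalpy? The calculation finds that going from enthalpy to free energy (harmonic, 1 atm) moves the first reaction's barrier by -0.1 kcal/mol and the second's by +0.5 kcal/mol: about the same step in both. Where does each zero-point step stand among many computed reactions of its own kind? -1.1 kcal/mol is the first reaction's zero-point step; the 4,051 computed reactions from one molecule with no hydrogen among the atoms whose bonds form or break have a median of -1.8 kcal/mol, with the first tenth at -3.3 kcal/mol and the last at -0.8 kcal/mol: it lies between the two tenths. The second reaction's zero-point step, -2.5 kcal/mol, lies above the last tenth of the 2,900 computed reactions from one molecule with a hydrogen among the atoms whose bonds form or break: median -3.7 kcal/mol, first and last tenth -5.5 kcal/mol and -2.6 kcal/mol. What happens where the standard state changes?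

From 1 atm to 1 M neither free-energy barrier moves: in each reaction one species becomes one saddle point.

Which barrier stands above the other at the two ends of the blocks? The second reaction's barrier is the higher in both: by 4.4 kcal/mol in electronic energy and by 3.4 kcal/mol in free energy (low modes after Grimme, 1 M), a gap narrower by 1.0 kcal/mol. How common is this order of the two zero-point steps among pairs of this kind? The zero-point step is the lower where a hydrogen is among the atoms whose bonds form or break, as in 81 of 100 pairs of this kind.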